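The reactant `C[N+:4](C)([O-:3])[CH2:1][CH2:8]C(F)(F)F` is an amine oxide. Its formally positive nitrogen N4 bears two methyl groups, the formally negative oxygen O3 and the methylene carbon C1. Bonded to C1 stands C8, another methylene carbon, which bears the trifluoromethyl group and two hydrogens, one of them H8. The product side holds two separate molecules, `C[N:4](C)[OH:3]` and `FC(F)(F)[CH:8]=[CH2:1]`. As drawn, from left to right, this step is a Cope elimination. The molecule that contains N4 is dimethylhydroxylamine, a neutral species in which N4 bears the two methyl groups and O3, and O3 bears the former H8. The molecule that contains C1 and C8 is trifluoropropene, an alkene with a terminal methylene at C1; C8 carries the trifluoromethyl group and one hydrogen. The H8-O3 bond is new on the product side. The H8-C8 bond is gone, as H8 passes from C8 to O3. The C1-N4 bond is gone too, and its loss parts the nitrogen fragment from the carbon chain. C8-C1 rises to a double bond. Neither N4 nor O3 carries a formal charge on the product side.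

The comparison is of electronic energies in the gas phase; the two levels differ in how the energy is computed, not in the structures: the geometries are those of B3LYP-D3(BJ)/def2-SVP; a reaction energy is the difference between the separate, relaxed molecules of the two sides. The reaction energy of this step is 10.2 kcal/mol at B3LYP-D3(BJ)/def2-SVP, 7.9 kcal/mol at B3LYP-D3(BJ)/def2-TZVP; that is a shift of -2.3 kcal/mol. Among the 61 steps counted for this class, shifts run from -4.3 kcal/mol to -2.0 kcal/mol in eight cases of ten, with a median of -3.0 kcal/mol; this step, one of those counted, lies inside that span. As to a further step of the class, take 3.0 kcal/mol off its reaction energy at B3LYP-D3(BJ)/def2-SVP to estimate the one at B3LYP-D3(BJ)/def2-TZVP; 1.3 kcal/mol is the margin, that span's farthest reach from its median; it is the shift's spread that the margin measures: how near either level comes to the true value is another matter. Applied to this step, the rule turns 10.2 kcal/mol into 7.2 kcal/mol (less 3.0 kcal/mol), where B3LYP-D3(BJ)/def2-TZVP gives 7.9 kcal/mol, a gap of 0.7 kcal/mol, inside the margin.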